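In `C1CC1O[CH:1]=[O:7]` the reacting carbon C1 carries three things: the hydrogen H1, the doubly bonded oxygen O7, and a second oxygen that links it to a cyclopropyl ring. The three-membered carbon ring stands one atom away from C1 and is drawn the same on both sides of the reaction.

What has to happen to reach `C1CC1[O+]=[C-:1][OH:7]`? The hydrogen H1 moves from carbon to oxygen. C1-H1 breaks. O7-H1 forms. In the product C1 is left with only its two oxygen neighbours and is drawn with a negative formal charge, while the ring-bearing oxygen is drawn with a positive one. As drawn, C1-O7 drops to a single bond, and the bond from C1 to the ring-bearing oxygen rises to a double bond. The atoms C1, H1 and O7 make up a ring of three atoms at the transition state.

What would one expect from these structures alone? The forecaster reasoned that a hydrogen bridging two neighbouring atoms in a triangle should be costly to move. It reasoned that a carbon-hydrogen bond would be traded for an oxygen-hydrogen bond while the carbonyl double bond would be given up. The forecaster thought that the two oxygens on C1 would supply partial relief to the product carbon, and that the cyclopropyl ring would stay a spectator. The forecaster reasoned that the product should lie above the ester, so that the transition state would come late and look like the product. The forecaster pictured the carbon-hydrogen bond giving way ahead of the making of the oxygen-hydrogen bond. With a single hydrogen moving, it expected one passage with no intermediate.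

Two conventions are needed for the walk along the path: bond orders are Wiberg bond orders in the IAO basis, and unless something else is named, an energy here is an electronic energy at B3LYP-D3(BJ)/def2-SVP in the gas phase, and a barrier is counted from the minimum at the reactant end of the path.

Where does the hydrogen stand near the start of the stretch? The calculation gives this position for it: at 15% of the stretch of the path in which the bonds change the electronic energy at B3LYP-D3(BJ)/def2-SVP in the gas phase is 76.9 kcal/mol above the minimum at the reactant end of the path, with O7-H1 at 1.33 Å (bond order 0.17), C1-H1 at 1.20 Å (0.70).

Where on this stretch does the top of the path lie? According to the calculation, the transition state comes at 32% of the stretch of the path in which the bonds change. On the position: the blind forecast that the transition state would be late does not hold: judged by how far the bond changes have come, the transition state is early.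

How high is that top? The calculation gives a barrier of 80.8 kcal/mol in electronic energy above the minimum at the reactant end of the path at B3LYP-D3(BJ)/def2-SVP in the gas phase. On the same geometries the second method gives a barrier of 78.5 kcal/mol in electronic energy above the minimum at the reactant end of the path at ωB97M-V/def2-TZVP//B3LYP-D3(BJ)/def2-SVP in the gas phase. On the height: the blind forecast of 70.0 kcal/mol for the barrier in electronic energy above the minimum at the reactant end of the path at B3LYP-D3(BJ)/def2-SVP in the gas phase came out 10.8 kcal/mol too low.

How do the two bonds to H1 share the stretch? For the one to oxygen, O7-H1 reaches half of its change at 44% of the stretch of the path in which the bonds change; for the one to carbon, C1-H1 reaches half of its change at 38% of that stretch. On the sequence: the blind forecast that C1-H1 would change before O7-H1 along the path has the numbers leaning in its favour: they put C1-H1 ahead, though not by enough on every measure for a firm call.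

What is left to look at is the hydrogen's place at the product end, and the energy there. By the calculation, at 97% of the stretch of the path in which the bonds change the electronic energy at B3LYP-D3(BJ)/def2-SVP in the gas phase is 54.1 kcal/mol above the minimum at the reactant end of the path, with O7-H1 at 0.98 Å (bond order 0.78), C1-H1 at 1.63 Å (0.05).

Does anything interrupt the passage between the two ends? On the shape of the path: the blind forecast that the path would run in one stage holds: the path runs in one stage.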